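The difluoromethyl member is drawn as `FC(F)[N+:3]([B-:2](F)(F)[CH2:4][CH:6]=[CH2:7])=[CH2:5]>>FC(F)[N:3]([B:2](F)F)[CH2:5][CH2:7][CH:6]=[CH2:4]`, and the isopropyl member as `CC(C)[N+:3]([B-:2](F)(F)[CH2:4][CH:6]=[CH2:7])=[CH2:5]>>CC(C)[N:3]([B:2](F)F)[CH2:5][CH2:7][CH:6]=[CH2:4]`.

Taken from left to right as drawn, each of the two reactions is a transfer of the allyl group from boron to the imine carbon within the adduct of an allylborane with an imine, over a ring of six, giving an aminoborane.

One group separates the two structures: the group on N3 is difluoromethyl in the difluoromethyl member and isopropyl in the isopropyl member. Each left-hand side is an adduct in which N3 carries a formal positive charge and B2 a formal negative one. N3 is bonded to B2 and double-bonded to the methylene carbon C5, while B2 bears two fluorine atoms and an allyl chain of C4, C6 and C7, attached through C4, with its double bond between C6 and C7. Each right-hand side is an uncharged molecule in which N3 carries the difluoroboryl unit of B2 and a four-carbon chain running C5, C7, C6, C4, with a terminal double bond between C6 and C4. In both members, C7-C5 forms and C4-B2 breaks. C6-C4 rises to a double bond, C7-C6 drops to a single bond, and N3-C5 drops to a single bond. On both sides the changed group stands on N3, an atom whose bond to C5 changes, and next to B2 and C5. C4, C6 and C7 lie further off.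

A difference of 1.0 kcal/mol or less is too close to call; above that, the lower reaction energy is the more negative or less positive one; for both members the reaction energy is taken between the reactant and the product, each at its lowest located minimum, right-hand side less left-hand side; the structures of reactants and products were optimised once, at B3LYP-D3(BJ)/def2-SVP, and both levels use them; what is compared throughout is the electronic reaction energy in the gas phase.

At B3LYP-D3(BJ)/def2-SVP the reaction energy of the difluoromethyl member is -35.8 kcal/mol and that of the isopropyl member -25.1 kcal/mol; the difference comes to 10.7 kcal/mol, and the lower value belongs to the difluoromethyl member.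

For the reaction energy at B3LYP-D3(BJ)/def2-TZVP the calculation returns -35.0 kcal/mol for the difluoromethyl member and -24.1 kcal/mol for the isopropyl member: a difference of 10.9 kcal/mol, and the difluoromethyl member lies lower.

Run the isopropyl member's reaction forwards and the difluoromethyl member's backwards, on paper: the energy of that exchange is the isopropyl member's reaction energy less the difluoromethyl member's.

The shifts from B3LYP-D3(BJ)/def2-SVP to B3LYP-D3(BJ)/def2-TZVP are +0.8 kcal/mol (the difluoromethyl member) and +1.0 kcal/mol (the isopropyl member); the difference between the two changes by 0.2 kcal/mol, from +10.7 kcal/mol to +10.9 kcal/mol.

For 182 counted pairs from 134 reactions of the class, the median sizes are 0.9 kcal/mol for the shift of a reaction energy and 0.4 kcal/mol for the change of a difference; in eight pairs out of ten the change stays at 0.8 kcal/mol or less; of 102 pairs with a lower member at B3LYP-D3(BJ)/def2-SVP, that member is still the lower at B3LYP-D3(BJ)/def2-TZVP in 90, the other one in none, and the call is too close in 12; this pair is one of the pairs counted for the class.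

Given a further pair from this class, the difference at B3LYP-D3(BJ)/def2-SVP serves as the estimate at B3LYP-D3(BJ)/def2-TZVP, to within 0.8 kcal/mol eight times out of ten; of the 102 ranked pairs the ranking survives in 90; a difference changes by 0.4 kcal/mol in the median, a reaction energy on its own shifts by 0.9 kcal/mol: at least twice as much; whether either level is right in itself, these counts do not say.

In this pair the difference changes by 0.2 kcal/mol, within the rule's 0.8 kcal/mol; at B3LYP-D3(BJ)/def2-SVP as at B3LYP-D3(BJ)/def2-TZVP, the lower reaction energy belongs to the difluoromethyl member.

How often such an estimate holds was counted on some computed cases of the class; for further cases it may hold less often.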